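`C[C:8](=O)[O:9]/[CH:3]=[C:4](/Cl)[C:6](C)=[O:2]>>C[C:8](=O)[O:2]/[C:6](C)=[C:4](/Cl)[CH:3]=[O:9]`

`C[C:8](=O)[O:9]/[CH:3]=[C:4](/CC#N)[C:6](C)=[O:2]>>C[C:8](=O)[O:2]/[C:6](C)=[C:4](/CC#N)[CH:3]=[O:9]`

As drawn, from left to right, either reaction is a 1,5-shift of an acyl group between the two oxygens of an enol ester of a 1,3-dicarbonyl compound.

The two reactants differ in one group, the substituent on C4: a chlorine atom in the chloro member, and in the cyanomethyl member a cyanomethyl group, a methylene carbon that carries a cyano group. Everything else in the two molecules is alike. Each reactant is an enol ester of acetic acid: the acetyl carbon C8 is attached through O9 to C3, a carbon that bears one hydrogen and is double-bonded to C4. C4 is also joined to C6, the carbonyl carbon of a ketone with a methyl group, and O2 is the ketone oxygen. In both members the O2-C8 bond forms and the O9-C8 bond breaks. In the same step, C6-C4 and C3-O9 each rise to a double bond, while O2-C6 and C4-C3 each drop to a single bond. The changed group sits on C4, the central atom of the five-atom chain that runs from O9 through C3, C4 and C6 to O2, two bonds from each of the two oxygens. The products are isomeric enol esters in which O2 carries the acetyl group, C3 is an aldehyde carbon, and C4 still bears the chlorine atom or the cyanomethyl group.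

Either member's barrier starts from the reactant at its lowest located minimum; each structure is the one optimised in the gas phase, and the solvent model is laid on it by a single point; the barriers are told in electronic energy, all of them at B3LYP-D3(BJ)/def2-SVP; gaps of 1.0 kcal/mol or less are left uncalled. In the gas phase one finds a barrier of 14.3 kcal/mol for the chloro member and of 18.0 kcal/mol for the cyanomethyl member; the gap is 3.7 kcal/mol, and the lower barrier is the chloro member's. In a conductor-like polarizable continuum model of acetonitrile, the chloro member has a barrier of 15.7 kcal/mol and the cyanomethyl member one of 18.0 kcal/mol, a gap of 2.3 kcal/mol with the chloro member as the lower. The barriers move by +1.4 kcal/mol for the chloro member and by 0.0 kcal/mol for the cyanomethyl member between the gas phase and the conductor-like model of acetonitrile; taken as the cyanomethyl member's barrier less the chloro member's, the gap is +3.7 kcal/mol in the gas phase and +2.3 kcal/mol in the conductor-like model of acetonitrile, a move of 1.4 kcal/mol. With 311 pairs of 235 reactions of this class counted, the same change of medium moves a barrier by 0.5 kcal/mol in the median and a pair's gap by 0.3 kcal/mol, sizes without sign; eight of ten gaps move by 0.8 kcal/mol or less; where the gap is called in the gas phase, in 175 pairs, the order holds in the conductor-like model of acetonitrile in 149, turns in none and is too close to call in 26; the count holds this pair too. For a further pair of this class, the gap in the gas phase stands for the gap in the conductor-like model of acetonitrile, give or take 0.8 kcal/mol in eight cases of ten; the barriers themselves move somewhat further: 0.5 kcal/mol in the median against 0.3 kcal/mol, less than twice as far; none of these numbers says how accurate the continuum model is. For this pair the gap's move is 1.4 kcal/mol: beyond the 0.8 kcal/mol of eight in ten; the chloro member has the lower barrier in the gas phase and in the conductor-like model of acetonitrile alike: the order holds.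

How often such an estimate holds was counted on some computed cases of the class; for further cases it may hold less often.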